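As drawn, `COCC[S:9]C.C[CH2:1][Cl:7]>>COCC[S@@+:9](C)[CH2:1]C.[Cl-:7]` brings two molecules together. S9 is a sulfur atom with two carbon neighbours: a methyl group on one side and a methoxyethyl chain on the other, with two carbons between S9 and the ether oxygen. C1 is a methylene carbon that carries a methyl group and Cl7. On the right-hand side S9 has three carbon neighbours and a positive formal charge, and Cl7 stands alone as chloride with a negative one. Two bonds change: S9-C1 forms and C1-Cl7 breaks.

As drawn, from left to right, this step is a bimolecular alkylation of a sulfide by an alkyl halide to a sulfonium salt.

How high is the barrier of this step? Is that height one number or several? From which starting point is it counted, and where does the step end?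

A height needs a convention before it means anything. Energies here come in the setting, unless another is named: electronic energy, ωB97M-V/def2-TZVP//B3LYP-D3(BJ)/ma-def2-SVP (with p functions on hydrogen), a conductor-like polarizable continuum model of acetonitrile, with a barrier measured from the separated molecules; the geometries were optimised in that medium too. On that footing the calculation finds a 21.5 kcal/mol barrier at ωB97M-V/def2-TZVP//B3LYP-D3(BJ)/ma-def2-SVP (with p functions on hydrogen) in a conductor-like polarizable continuum model of acetonitrile, in electronic energy, above the separated molecules.

Does the height stay where it is once the vibrations enter? The barrier, counted from the separated molecules, moves by 0.0 kcal/mol when electronic energy with zero-point energy takes the place of electronic energy at B3LYP-D3(BJ)/ma-def2-SVP (with p functions on hydrogen) in a conductor-like polarizable continuum model of acetonitrile: the two values count as about the same. Next in line, the barrier, counted from the separated molecules, moves by 0.3 kcal/mol when enthalpy takes the place of electronic energy at B3LYP-D3(BJ)/ma-def2-SVP (with p functions on hydrogen) in a conductor-like polarizable continuum model of acetonitrile: the two values count as about the same.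

What does free energy make of the count? The step now faces a 32.3 kcal/mol barrier at ωB97M-V/def2-TZVP//B3LYP-D3(BJ)/ma-def2-SVP (with p functions on hydrogen) in a conductor-like polarizable continuum model of acetonitrile, in free energy (harmonic, 1 atm), above the separated molecules.

One choice inside free energy concerns the soft vibrations. The treatment of low modes after Grimme gives each vibration an entropy between that of a harmonic oscillator and that of a free rotor, closer to the rotor the softer the vibration, while zero-point energy and enthalpy stay harmonic. With that treatment the step faces a 33.4 kcal/mol barrier at ωB97M-V/def2-TZVP//B3LYP-D3(BJ)/ma-def2-SVP (with p functions on hydrogen) in a conductor-like polarizable continuum model of acetonitrile, in free energy (low modes after Grimme, 1 atm), above the separated molecules.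

Does the standard state count as well? The barrier, counted from the separated molecules, rises by 8.9 kcal/mol when free energy (harmonic, 1 M) takes the place of electronic energy at B3LYP-D3(BJ)/ma-def2-SVP (with p functions on hydrogen) in a conductor-like polarizable continuum model of acetonitrile.

That leaves the starting point. The two partners can also meet before the saddle point, and the calculation then brings a 25.7 kcal/mol barrier at ωB97M-V/def2-TZVP//B3LYP-D3(BJ)/ma-def2-SVP (with p functions on hydrogen) in a conductor-like polarizable continuum model of acetonitrile, in electronic energy, above the complex of the two partners.

How far apart do the two zeros lie? Counted from the complex of the two partners the barrier in electronic energy at B3LYP-D3(BJ)/ma-def2-SVP (with p functions on hydrogen) in a conductor-like polarizable continuum model of acetonitrile is 4.6 kcal/mol higher than counted from the separated molecules. The depth of the complex is no sharp number here: in a double-zeta basis close partners borrow each other's basis functions, and that lowers both the complex and the transition state by a few kcal/mol against the separated molecules.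

Where does the step lead, once S9 has its third carbon and chloride stands free? The step has a reaction energy of -2.6 kcal/mol at ωB97M-V/def2-TZVP//B3LYP-D3(BJ)/ma-def2-SVP (with p functions on hydrogen) in a conductor-like polarizable continuum model of acetonitrile, in electronic energy, between the minima at the two ends of the path. It shows a reaction energy of -6.5 kcal/mol at B3LYP-D3(BJ)/ma-def2-SVP (with p functions on hydrogen) in a conductor-like polarizable continuum model of acetonitrile, in electronic energy, between the minima at the two ends of the path.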